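The forecaster thought the first thing to settle would be how the two ends of each molecule differ. The step as drawn is `COC(=O)[N:6]=[N+:1]=[N-:8].CCC[C:3](C)=[CH2:2]>>CCC[C@:3]1(C)[N:6](C(=O)OC)[N:1]=[N:8][CH2:2]1`.

As drawn, from left to right, this step is a 1,3-dipolar cycloaddition of an azide to an alkene. Partner A is `COC(=O)[N:6]=[N+:1]=[N-:8]`, which bears N1, N6 and N8, and partner B is `[CH2:2]=[C:3](C)CCC`, which bears C2 and C3. N6 carries the ester group and N8 is the open end of the azide. C2 is the methylene end of the alkene, and C3 bears a methyl and a propyl group. The bonds that form are N6-C3 and N8-C2, and they close a five-membered ring of N6, N1, N8, C2 and C3. C3-C2 drops to a single bond, and N6-N1 drops to a single bond.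

The forecaster reasoned that the methyl and propyl groups on C3 would make C2 the nucleophilic end of the alkene. It reasoned that the ester group on N6 would make N8 the electrophilic end of the azide. The forecaster expected N8-C2 to be the main pairing, and it expected N6-C3 to be considerably longer at the transition state. It thought that N6-C3 would be the weaker pairing and that the groups on C3 and the ester on N6 would get in each other's way. The forecaster concluded that the transition state would sit early on the path, since both forming bonds should stay long beside the final ring bonds. It reasoned that the ester group would lower the barrier and that the two groups on C3 would add to it. It guessed a barrier above the complex of the two partners and a length for each forming bond.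

Now to the transition state itself, which has a single imaginary frequency of 299i cm-1. In the calculation, along the path the bonds change in one stage. Of the stretching of the two forming bonds in the imaginary mode, N8-C2 makes up 74%.

Take the bond at the methylene end. The optimised structure has N8-C2 measuring 2.14 Å at the transition state. The forecast of 2.15 Å for N8-C2 proved 0.01 Å too long, which counts as a hit.

At the ester end of the azide, the same structure has N6-C3 measuring 2.25 Å. The forecast of 2.45 Å for N6-C3 proved 0.20 Å too long.

In the closed ring the two bonds appear as N8-C2 measuring 1.47 Å at the product end of the path and N6-C3 measuring 1.49 Å.

How far have the bonds come at the saddle point? To answer that, bond orders are Wiberg bond orders in the IAO basis and charges are IAO charges, at B3LYP-D3(BJ)/def2-SVP. Inside the two partners the calculation finds N6-N1 with a bond order of 1.34 at the transition state, N1-N8 with a bond order of 2.14 and C3-C2 with a bond order of 1.53. The new contacts stand at N8-C2 with a bond order of 0.37 and N6-C3 with a bond order of 0.24. N8-C2 has made 37% of its change in bond order, and N6-C3 has made 26% of its change in bond order. The two forming bonds have made 31% of their change in bond order on average. The blind forecast that the transition state would be early holds: the transition state is early.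

Next come the orbitals of the two molecules on their own. Partner B has the HOMO of partner B at -6.7 eV at B3LYP-D3(BJ)/def2-SVP, and partner A has the LUMO of partner A at -1.5 eV at B3LYP-D3(BJ)/def2-SVP. The gap from the HOMO of partner B to the LUMO of partner A at B3LYP-D3(BJ)/def2-SVP, 5.2 eV, is smaller than the gap from the HOMO of partner A to the LUMO of partner B at B3LYP-D3(BJ)/def2-SVP, 8.7 eV. Charge moves across at the saddle point as well: partner B has given up 0.17 e of charge at the transition state.

That leaves the energies, and here the level is B3LYP-D3(BJ)/def2-TZVP//B3LYP-D3(BJ)/def2-SVP in the gas phase, energies are told in electronic energy and a barrier is measured from the complex of the two partners, save where something else is named. The whole step carries a -18.8 kcal/mol reaction energy in electronic energy between the minima at the two ends of the path at B3LYP-D3(BJ)/def2-TZVP//B3LYP-D3(BJ)/def2-SVP in the gas phase. Bending the azide into shape takes 24.2 kcal/mol of electronic energy to distort partner A into its transition-state shape at B3LYP-D3(BJ)/def2-SVP in the gas phase. The alkene needs 7.0 kcal/mol of electronic energy to distort partner B into its transition-state shape at B3LYP-D3(BJ)/def2-SVP in the gas phase. Against those two costs stands an electronic interaction energy of -19.3 kcal/mol between the two distorted partners at the transition state at B3LYP-D3(BJ)/def2-SVP in the gas phase. The 24.2 kcal/mol of electronic energy to distort partner A, the 7.0 kcal/mol of electronic energy to distort partner B and the electronic interaction energy of -19.3 kcal/mol between them add up to the barrier of 11.9 kcal/mol in electronic energy above the separated molecules at B3LYP-D3(BJ)/def2-SVP in the gas phase.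

For the climb out of the complex, the calculation arrives at a barrier that comes to 19.9 kcal/mol in electronic energy above the complex of the two partners at B3LYP-D3(BJ)/def2-TZVP//B3LYP-D3(BJ)/def2-SVP in the gas phase. The blind forecast of 19.0 kcal/mol for the barrier in electronic energy above the complex of the two partners at B3LYP-D3(BJ)/def2-TZVP//B3LYP-D3(BJ)/def2-SVP in the gas phase proved 0.9 kcal/mol too low, which counts as a hit. On the same geometries the more reliable ωB97M-V/def2-TZVP gives this step a barrier of 23.2 kcal/mol above the complex of the two partners and a reaction energy of -28.1 kcal/mol.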